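Which bonds have to be made, and which broken, in `Fc1ccccc1[C:5]#[N+:4][O-:1].COC[C:6]#[CH:9]>>COC[c:6]1[c:5](-c2ccccc2F)[n:4][o:1][cH:9]1`? As drawn, from left to right, this step is a 1,3-dipolar cycloaddition of a nitrile oxide to an alkyne. You need two new bonds, C5-C6 and O1-C9. What are the two molecules on the left? One is the nitrile oxide, a chain of C5, N4 and O1, with a triple bond C5-N4, a formal plus charge on N4 and a formal minus charge on O1. Its C5 carries a benzene ring, and that ring has a fluorine on the carbon next to the one bonded to C5. The other is the alkyne, methyl propargyl ether, with its triple bond at C6-C9. A hydrogen sits on C9. On C6 sits a methoxymethyl group, a methylene joined through an ether oxygen to a methyl group. What stands on the right? You have one neutral molecule, an isoxazole, whose ring of five atoms is made of O1, N4, C5, C6 and C9. And what is gone? Two triple bonds are gone: C5-N4 is drawn as a double bond in the ring, and C6-C9 is drawn as a double bond there too. The formal charges on N4 and O1 are gone as well. Where do the groups end up? The new bond C5-C6 joins the carbon with the fluorophenyl ring to the carbon with the methoxymethyl group, and the new bond O1-C9 joins the oxygen to the carbon with the hydrogen. The energies are electronic, in the gas phase; by reaction energy is meant the difference between the separate, relaxed molecules of the two sides; the geometries come from B3LYP-D3(BJ)/def2-SVP and stay the same at both levels. For this step the calculation gives a reaction energy of -81.8 kcal/mol at B3LYP-D3(BJ)/def2-SVP and of -84.8 kcal/mol at ωB97M-V/def2-TZVP; that is a shift of -3.0 kcal/mol. Over 231 counted steps of this class, the median shift is -3.5 kcal/mol and eight of ten fall between -4.5 kcal/mol and -2.6 kcal/mol; this step is among those counted and lies inside that span. With a further step of this class in hand, its reaction energy at B3LYP-D3(BJ)/def2-SVP less 3.5 kcal/mol stands for the one at ωB97M-V/def2-TZVP; 1.0 kcal/mol is the margin, as far as that span reaches from the median; that margin is on the change of level alone. For this step the rule yields -81.8 kcal/mol less 3.5 kcal/mol, that is -85.3 kcal/mol, against -84.8 kcal/mol at ωB97M-V/def2-TZVP, 0.5 kcal/mol away, inside the margin.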